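`C[C@:4]12C[C@H](C(F)(F)F)[C@H:5]([N:6]=[N:1]1)[N:3]=[N:9]2>>C[C:4]1=[N:1][N:6]=[CH:5][C@@H](C(F)(F)F)C1.[N:3]#[N:9]`

`C[C@@:4]12CC[C@@H:5]([N:6]=[N:1]1)[N:3]=[N:9]2>>C[C:4]1=[N:1][N:6]=[CH:5]CC1.[N:3]#[N:9]`

Taken from left to right as drawn, each of the two reactions is a retro-Diels-Alder loss of dinitrogen from the bridged adduct of an azine and an alkene or allene.

In the trifluoromethyl member and the hydrogen member alike, the left-hand side is a single bicyclic molecule with two bridgehead carbons, C4 and C5. C4 bears a methyl group and C5 a hydrogen atom. Three bridges of two atoms each join these bridgeheads: N1 and N6, doubly bonded to each other; N9 and N3, also doubly bonded to each other; and a bridge of two carbons. The right-hand side of each reaction consists of two molecules: a six-membered ring holding two adjacent nitrogen atoms, and dinitrogen. The dinitrogen is built from N3 and N9. C4-N9 and N3-C5 break, and the N9-N3 double bond rises to a triple bond. In the ring, C4-N1 and C5-N6 each rise to a double bond, and N6-N1 drops to a single bond. The one changed group stands on the bridge carbon bonded to C5: the trifluoromethyl member has a trifluoromethyl group there, and the hydrogen member has a hydrogen atom. On the right-hand side, the group stands on that same ring carbon, next to C5, with a methylene carbon between it and C4.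

At neither level is a structure relaxed again: reactants and products stand as optimised at B3LYP-D3(BJ)/def2-SVP; lower means further towards the negative; at 1.0 kcal/mol or less apart, two reaction energies are too close to call; both reaction energies are defined alike: the difference between the separate, relaxed molecules of the two sides, with the left-hand side subtracted; neither the kind of energy nor the medium changes: each number is an electronic reaction energy in the gas phase. At M06-2X/def2-TZVP the trifluoromethyl member shows a reaction energy of -39.6 kcal/mol, the hydrogen member one of -37.3 kcal/mol; the trifluoromethyl member's reaction energy is the lower of the two, by 2.3 kcal/mol. Taken at ωB97M-V/def2-TZVP, the reaction energy is -37.4 kcal/mol in the trifluoromethyl member's case and -35.4 kcal/mol in the hydrogen member's; the difference comes to 2.0 kcal/mol, and the lower value belongs to the trifluoromethyl member. The hydrogen member's reaction energy less the trifluoromethyl member's equals the energy of an exchange on paper, in which the hydrogen member's reaction runs forwards and the trifluoromethyl member's backwards. Putting ωB97M-V/def2-TZVP in place of M06-2X/def2-TZVP shifts the trifluoromethyl member's reaction energy by +2.2 kcal/mol and the hydrogen member's by +1.9 kcal/mol; the difference reads +2.3 kcal/mol at M06-2X/def2-TZVP and +2.0 kcal/mol at ωB97M-V/def2-TZVP and so changes by 0.3 kcal/mol. In this class, where 416 pairs of 385 reactions are counted, signs aside, the median is 2.0 kcal/mol for a reaction energy's shift and 0.2 kcal/mol for a difference's change, and 0.3 kcal/mol bounds the change in eight pairs out of ten; of 201 pairs with a lower member at M06-2X/def2-TZVP, that member is still the lower at ωB97M-V/def2-TZVP in 183, the other one in none, and the call is too close in 18; the pairs counted for the class include this pair. Given a further pair from this class, the difference at ωB97M-V/def2-TZVP can be put equal to the one at M06-2X/def2-TZVP, a rule that is off by 0.3 kcal/mol or less eight times out of ten; the lower member stays the lower in 183 of 201 pairs that can be ranked; single reaction energies are shifted at least twice as much, 2.0 kcal/mol against 0.2 kcal/mol in the median; the counts compare one setting with the other and give no verdict on either level. This pair: a change of 0.3 kcal/mol in the difference, within the 0.3 kcal/mol that covers eight pairs in ten; at M06-2X/def2-TZVP as at ωB97M-V/def2-TZVP, the lower reaction energy belongs to the trifluoromethyl member.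

How often such an estimate holds was counted on some computed cases of the class; for further cases it may hold less often.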